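`COC(=O)[N-:1]/[N+:2](C)=[N:9]/C.CS[C:7]#[C:3]C`

Straight off the drawing: a methoxycarbonyl group sits on N1, the formally negative end of the azimine, a methyl group on the formally positive centre N2, and another methyl group on N9, the other end. The alkyne carries a methylthio group on C7 and a methyl group on C3. The whole step, labelled: `COC(=O)[N-:1]/[N+:2](C)=[N:9]/C.CS[C:7]#[C:3]C>>COC(=O)[N:1]1[N:2](C)[N:9](C)[C:3](C)=[C:7]1SC`. As drawn, from left to right, this step is a 1,3-dipolar cycloaddition of an azimine to an alkyne.

The azimine brings a chain of three nitrogens, joined in the order N1, N2, N9. As drawn, N1 is singly bonded to N2, and N2 is doubly bonded to N9. The ends of the chain carry different groups: the carbonyl carbon of the methoxycarbonyl group is attached directly to N1, and N9 holds a methyl group. The alkyne brings C3 and C7, joined by a triple bond. Its ends differ as well: the sulfur of the methylthio group is bonded directly to C7, and C3 holds the carbon of its methyl group.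

Two bonds form, each joining one end of the chain to one end of the alkyne: N9-C3 and N1-C7. This pairing puts the methyl-bearing nitrogen N9 on the methyl-bearing carbon C3, and the nitrogen with the methoxycarbonyl group on the carbon with the methylthio group. N9-N2 drops to a single bond. C3-C7, triple in the alkyne, is a double bond in the product. What is new in the product is the ring N1, N2, N9, C3, C7, closed by the two new bonds, with no formal charge left on N1 or N2.

Both barriers are electronic energies in the gas phase, counted from the separated molecules, on geometries from B3LYP-D3(BJ)/def2-SVP. 13.5 kcal/mol at M06-2X/def2-TZVP, 12.8 kcal/mol at ωB97M-V/def2-TZVP: this step's barrier moves by -0.7 kcal/mol between the two. The 255 steps of its class computed alike show -0.9 kcal/mol in the median for that change, eight of ten between -1.7 kcal/mol and -0.2 kcal/mol: this step lies inside that span. In eight of ten or more of these steps the class's median, added to the barrier at M06-2X/def2-TZVP, gave the barrier at ωB97M-V/def2-TZVP to within 0.8 kcal/mol: on a next step of the class computed alike allow for that much. This step's own sum, 12.6 kcal/mol, misses its barrier at ωB97M-V/def2-TZVP by 0.2 kcal/mol: within the allowance.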